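We start at the reactant end of the path, with the molecule as drawn and every bond still in its place. Here is the whole step on the board: `CCC/C(C)=[C:9]1/[CH2:2][C:7](=O)[O:3]1>>CCCC(C)=[C:9]=[CH2:2].O=[C:7]=[O:3]`. The step drawn here, read from left to right, is a loss of carbon dioxide from a 4-alkylidene beta-lactone to an allene.

Let us walk round the reactant. It holds a four-membered ring made of three carbons and one oxygen. C7 carries the carbonyl oxygen and is bonded to C2 and O3. C2 is a methylene carbon between C7 and C9. C9 is bonded to O3 and C2, and it also carries a double bond out of the ring to a carbon bearing a methyl group and a propyl chain.

Now we compare the two sides. On the right stand two molecules, the allene and carbon dioxide. C2-C7 breaks. O3-C9 breaks. These two bonds share no atom. On the hydrocarbon side C2-C9 rises to a double bond, so C9 ends up at the centre of the allene with a double bond on each side. C7 departs with O3 and its carbonyl oxygen, and C7-O3 rises to a double bond, so C7 is the centre of carbon dioxide.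

Two conventions before we go on. By bond order is meant the Wiberg bond order in the IAO basis. What follows is electronic energy at B3LYP-D3(BJ)/def2-SVP in the gas phase wherever nothing else is named, with each barrier counted from the minimum at the reactant end of the path.

What do C2-C7 and O3-C9 look like on the path? 23% into the stretch of the path in which the bonds change, the electronic energy at B3LYP-D3(BJ)/def2-SVP in the gas phase stands at 26.1 kcal/mol above the minimum at the reactant end of the path; C2-C7 is 1.55 Å long (bond order 0.89), O3-C9 is 1.85 Å long (0.68).

Do C2-C7 and O3-C9 change together or one after the other? Along the path O3-C9 changes before C2-C7. The path runs in one stage.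

How high is the saddle point on the way to breaking C2-C7 and O3-C9? For these two bonds the calculation gives a 44.4 kcal/mol barrier in electronic energy above the minimum at the reactant end of the path at B3LYP-D3(BJ)/def2-SVP in the gas phase, and beside it stands a 48.5 kcal/mol barrier in electronic energy above the minimum at the reactant end of the path at ωB97M-V/def2-TZVP//B3LYP-D3(BJ)/def2-SVP in the gas phase.

Where, in the changes at C2 and C9, does the transition state lie? The transition state lies at 56% of the stretch of the path in which the bonds change. Judged by how far the bond changes have come, the transition state is late.

Which of the two, C2-C7 or O3-C9, has come further there? At the transition state, C2-C7 is less advanced than O3-C9.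

Now we look again at C2-C7 and O3-C9: 96% into the stretch of the path in which the bonds change, the electronic energy at B3LYP-D3(BJ)/def2-SVP in the gas phase stands at 21.3 kcal/mol above the minimum at the reactant end of the path; C2-C7 is 2.23 Å long (bond order 0.10), O3-C9 is 2.43 Å long (0.02). The point at 96% of that stretch is not the path's end: its energy stands 23.8 kcal/mol above the minimum at the product end of the path. The computed step has a -2.5 kcal/mol reaction energy in electronic energy between the minima at the two ends of the path at B3LYP-D3(BJ)/def2-SVP in the gas phase.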